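Let us start with the board as it stands: `O=C[C:6]([CH:7]=[CH2:8])=[CH2:2].Fc1ccc([CH:5]=[O:1])cc1>>O=C[C:6]1=[CH:7][CH2:8][O:1][C@@H:5](c2ccc(F)cc2)[CH2:2]1`. On the left, a formyl group sits on C6, and C6 also carries the methylene carbon C2 and the vinyl arm of C7 and C8, with C8 as its methylene end. In the aldehyde, a para-fluorophenyl group sits on C5, the carbon double-bonded to O1. As drawn, from left to right, this step is a hetero-Diels-Alder reaction of a diene with a heterodienophile.

We have two bonds to make: C2-C5 forms and C8-O1 forms. C5-O1 drops to a single bond, as do C2-C6 and C7-C8, and C6-C7 rises to a double bond. On the right stands a ring of six atoms with O1 in it and the formyl group on C6. At the saddle point the reacting atoms form a ring of six atoms, and the shape is exo.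

We have that saddle point and the minima on both sides from optimisation at B3LYP-D3(BJ)/def2-SVP, and every other level we discuss is a single point on those structures. Two questions go on the board. How high is the barrier, and how far does its number differ from level to level? And what does the reaction energy come to at each level?

The setting, unless another is named: electronic energy, B3LYP-D3(BJ)/def2-SVP, the gas phase, with a barrier measured from the separated molecules. For the geometry's own level, the calculation gives a barrier that comes to 21.2 kcal/mol in electronic energy above the separated molecules at B3LYP-D3(BJ)/def2-SVP in the gas phase. Across the whole step we write down a reaction energy that comes to -25.8 kcal/mol in electronic energy between the separate, relaxed molecules of the two sides at B3LYP-D3(BJ)/def2-SVP in the gas phase.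

Now the single points, one functional after the other and, within each, one basis set after the other. We begin with a barrier that comes to 23.0 kcal/mol in electronic energy above the separated molecules at M06-2X/6-31G(d)//B3LYP-D3(BJ)/def2-SVP in the gas phase. Beside it we note a reaction energy that comes to -32.1 kcal/mol in electronic energy between the separate, relaxed molecules of the two sides at M06-2X/6-31G(d)//B3LYP-D3(BJ)/def2-SVP in the gas phase. For our starting barrier, going from B3LYP-D3(BJ)/def2-SVP to M06-2X/6-31G(d)//B3LYP-D3(BJ)/def2-SVP, in electronic energy in the gas phase, raises the barrier, counted from the separated molecules, by 1.8 kcal/mol.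

Keeping that functional, we move on to the second basis set, which brings a barrier that comes to 24.8 kcal/mol in electronic energy above the separated molecules at M06-2X/6-311+G(d,p)//B3LYP-D3(BJ)/def2-SVP in the gas phase. The two sides of the step then stand at a reaction energy that comes to -28.5 kcal/mol in electronic energy between the separate, relaxed molecules of the two sides at M06-2X/6-311+G(d,p)//B3LYP-D3(BJ)/def2-SVP in the gas phase. On the board, going from B3LYP-D3(BJ)/def2-SVP to M06-2X/6-311+G(d,p)//B3LYP-D3(BJ)/def2-SVP, in electronic energy in the gas phase, raises the barrier, counted from the separated molecules, by 3.6 kcal/mol.

The other functional remains, and we take its first basis set, which yields a barrier that comes to 24.9 kcal/mol in electronic energy above the separated molecules at ωB97X-D/def2-SVP//B3LYP-D3(BJ)/def2-SVP in the gas phase. Next to that we write a reaction energy that comes to -31.9 kcal/mol in electronic energy between the separate, relaxed molecules of the two sides at ωB97X-D/def2-SVP//B3LYP-D3(BJ)/def2-SVP in the gas phase. In this case, going from B3LYP-D3(BJ)/def2-SVP to ωB97X-D/def2-SVP//B3LYP-D3(BJ)/def2-SVP, in electronic energy in the gas phase, raises the barrier, counted from the separated molecules, by 3.7 kcal/mol.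

Our last single point carries a barrier that comes to 26.4 kcal/mol in electronic energy above the separated molecules at ωB97X-D/6-311+G(d,p)//B3LYP-D3(BJ)/def2-SVP in the gas phase. The step as a whole comes with a reaction energy that comes to -27.0 kcal/mol in electronic energy between the separate, relaxed molecules of the two sides at ωB97X-D/6-311+G(d,p)//B3LYP-D3(BJ)/def2-SVP in the gas phase. That closes the column, where going from B3LYP-D3(BJ)/def2-SVP to ωB97X-D/6-311+G(d,p)//B3LYP-D3(BJ)/def2-SVP, in electronic energy in the gas phase, raises the barrier, counted from the separated molecules, by 5.2 kcal/mol.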